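`N#C[C@H:5]([F:6])[CH2:1][SiH3:8]`

What sits on the reacting atoms, before anyone speculates? C5 carries F6, a cyano group and one hydrogen. Its neighbour C1 is a methylene carbon, and C1 carries Si8, the silicon of a silyl group with three hydrogens. The reaction as drawn is `N#C[C@H:5]([F:6])[CH2:1][SiH3:8]>>N#C[CH:5]=[CH2:1].[F:6][SiH3:8]`. As drawn, from left to right, this step is a four-centre beta-elimination of a 2-substituted ethylsilane. Read off the drawing, Si8-F6 forms while Si8-C1 and C5-F6 break, and C1-C5 rises to a double bond. F6 thus leaves C5 for Si8, and the four atoms C1, C5, F6 and Si8 are the ones to watch.

The forecaster reasoned that a silyl group would readily accept a fifth ligand. F6 should therefore start to bond to Si8 while still attached to C5. The cyano group on C5 was thought to disfavour cationic character there, so the path would lean on that contact to carry the fluorine away. The forecaster expected Si8-F6 to change before C5-F6. It pictured two stages: contact between Si8 and F6 would come first, and the coupled breaking of C5-F6 and Si8-C1 would come second. It reasoned that the strength of the new silicon-fluorine bond would lower the barrier and pull the transition state toward the reactant side. It reasoned that the four-centre geometry would keep that transition state from being early, and it expected a central position. The forecaster guessed a figure for the barrier from all this.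

Now the calculation, and its terms. Unless something else is named, an energy here is an electronic energy at B3LYP-D3(BJ)/def2-SVP in the gas phase, and a barrier is counted from the minimum at the reactant end of the path. By bond order is meant the Wiberg bond order in the IAO basis.

How far is F6 from Si8, and how much of C5-F6 and Si8-C1 remains, at a point near the start? 1% into the stretch of the path in which the bonds change, the electronic energy at B3LYP-D3(BJ)/def2-SVP in the gas phase stands at 6.9 kcal/mol above the minimum at the reactant end of the path; Si8-F6 is 2.40 Å long (bond order 0.06), Si8-C1 is 1.92 Å long (0.87), C5-F6 is 1.41 Å long (0.83).

Where does the transition state lie? The transition state lies at 51% of the stretch of the path in which the bonds change. What do Si8-F6, Si8-C1 and C5-F6 look like at a point right beside it? 50% into the stretch of the path in which the bonds change, the electronic energy at B3LYP-D3(BJ)/def2-SVP in the gas phase stands at 35.9 kcal/mol above the minimum at the reactant end of the path; Si8-F6 is 1.91 Å long (bond order 0.35), Si8-C1 is 2.13 Å long (0.53), C5-F6 is 1.82 Å long (0.37). The blind forecast that the transition state would be central holds: judged by how far the bond changes have come at the transition state, 51% on average (under 40% early, over 60% late), the transition state is central; the per cent of the stretch says where it lies on the way, which is another measure.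

How high is the climb? The calculation arrives at a barrier in electronic energy above the minimum at the reactant end of the path at ωB97M-V/def2-TZVP//B3LYP-D3(BJ)/def2-SVP in the gas phase that comes to 35.4 kcal/mol. Beside it stands a barrier in electronic energy above the minimum at the reactant end of the path at B3LYP-D3(BJ)/def2-SVP in the gas phase that comes to 36.0 kcal/mol. On height, the blind forecast of 33.0 kcal/mol for the barrier in electronic energy above the minimum at the reactant end of the path at B3LYP-D3(BJ)/def2-SVP in the gas phase came out 3.0 kcal/mol too low.

Do the two bonds to F6 change one after the other, or is that reading too much into the drawing? Si8-F6 reaches half of its change at 51% of the stretch of the path in which the bonds change, and C5-F6 reaches half of its change at 46% of that stretch. Si8-C1 is the remaining bond to check. Si8-C1 reaches half of its change at 55% of that stretch. C5-F6 is further along than Si8-C1 at the transition state. The blind forecast that Si8-F6 would change before C5-F6 along the path has the numbers leaning against it: they put C5-F6 ahead, though not by enough on every measure for a firm call. Regarding the shape of the path, the forecast that the path would run in two stages does not hold: the path has a single stage.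

What is left of Si8-C1 and C5-F6 near the close of the stretch, and how short has Si8-F6 become? 96% into the stretch of the path in which the bonds change, the electronic energy at B3LYP-D3(BJ)/def2-SVP in the gas phase stands at 2.3 kcal/mol above the minimum at the reactant end of the path; Si8-F6 is 1.66 Å long (bond order 0.66), Si8-C1 is 2.59 Å long (0.09), C5-F6 is 2.29 Å long (0.02). The point at 96% of that stretch is not the path's end: its energy stands 20.2 kcal/mol above the minimum at the product end of the path. The step has a -17.9 kcal/mol reaction energy in electronic energy between the minima at the two ends of the path at B3LYP-D3(BJ)/def2-SVP in the gas phase.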